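`C[C:3]#[N+:6][CH2-:1].CC[C:4]#[C:5]C>>CC[C:4]1=[C:5](C)[C:3](C)=[N:6][CH2:1]1`

`C[C:3]#[N+:6][CH2-:1].C[C:5]#[C:4]c1ccccc1>>C[C:3]1=[N:6][CH2:1][C:4](c2ccccc2)=[C:5]1C`

Read from left to right, both reactions drawn here are of one class: each is a 1,3-dipolar cycloaddition of a nitrile ylide to an alkyne.

The single change between the two structures is the group on C4 of the alkyne: an ethyl group in the ethyl member, a phenyl ring in the phenyl member. C4 is one of the two alkyne carbons and takes part directly in the reaction, and the changed group sits on this atom, which acquires a new bond. The other alkyne carbon, C5, bears a methyl group in both members. The second reactant is one and the same molecule in both members, the nitrile ylide: C1 is a methylene end with a formal negative charge, bonded to N6, which has a formal positive charge and is triply bonded to C3, and C3 bears a methyl group. In each reaction two bonds form, C3-C5 and C1-C4, and the drawing has no bond that breaks. C5-C4 is a triple bond in the alkyne and a double bond in the product, and the triple bond of the ylide is drawn as a double bond in the product. Each product is a five-membered ring holding one nitrogen atom. Around this ring, N6 is bonded to C1, C1 to C4, C4 to C5, C5 to C3, and C3 to N6. C4 carries the ethyl or phenyl group, and C5 and C3 each carry a methyl group.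

At 1.0 kcal/mol or less a gap counts as too close to call; either member's barrier starts from the separated molecules; all barriers here are electronic energies from one level, B3LYP-D3(BJ)/def2-SVP; the energies in both media rest on the geometries optimised in the gas phase. For the ethyl member the barrier in the gas phase is 9.0 kcal/mol, for the phenyl member it is 6.8 kcal/mol; the gap is 2.2 kcal/mol, and the lower barrier is the phenyl member's. The ethyl member's barrier stands at 9.9 kcal/mol and the phenyl member's at 7.6 kcal/mol in a conductor-like polarizable continuum model of toluene; the phenyl member's is the lower by 2.3 kcal/mol. The barriers move by +0.9 kcal/mol for the ethyl member and by +0.8 kcal/mol for the phenyl member between the gas phase and the conductor-like model of toluene; the gap, the phenyl member's barrier less the ethyl member's, goes from -2.2 kcal/mol to -2.3 kcal/mol: a move of 0.1 kcal/mol. Over 242 counted pairs, made of 245 reactions of this class, the same change of medium moves a barrier by 1.0 kcal/mol in the median and a pair's gap by 0.2 kcal/mol, sizes without sign; eight of ten gaps move by 0.5 kcal/mol or less; 167 of the pairs have a gap that is called in the gas phase: in the conductor-like model of toluene the order is kept in 159 of these, turned round in none and too close to call in 8; the class's count takes in this pair too. With a further pair of the class in view, what the gap is in the gas phase serves as the estimate in the conductor-like model of toluene, and eight of ten stay within 0.5 kcal/mol of that; a barrier by itself moves by 1.0 kcal/mol in the median, at least twice as far as a gap (0.2 kcal/mol); these numbers are on the change of medium alone, not on how true the continuum model is. This pair's gap moves by 0.1 kcal/mol, within the allowance of 0.5 kcal/mol; the order of the two holds, with the phenyl member the lower in the gas phase as in the conductor-like model of toluene.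

How often such an estimate holds was counted on some computed cases of the class; for further cases it may hold less often.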